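In `CC1(C2OCCO2)CC[C:8](=[O+:9][O-:3])[CH2:2]C1>>C[C@]1(C2OCCO2)CC[C:8]([O:9][OH:3])=[CH:2]C1`, C8 is a carbon of a six-membered carbocycle and carries the carbonyl oxide unit: O9, with a formal positive charge, is doubly bonded to C8, and O3, with a formal negative charge, is the end oxygen on O9. The ring methylene C2 stands next to C8 and bears H2 and a second hydrogen. The other ring neighbour of C8 is also a methylene. Beyond C2 lies a further methylene, then a quaternary ring carbon that bears a methyl group and a five-membered ring with two oxygen atoms, joined through the carbon between those oxygens. The step drawn here, read from left to right, is a 1,4-shift of a hydrogen from the syn alkyl group of a carbonyl oxide to its end oxygen. The H2-C2 bond breaks and the H2-O3 bond forms in the same step; C2-C8 rises to a double bond and C8-O9 drops to a single bond. The product `C[C@@]1(C2OCCO2)C[CH:2]=[C:8]([O:9][OH:3])CC1` is a cyclohexene free of formal charges, with a hydroperoxy group on C8, O3 now bearing the former H2, and one hydrogen on C2. Gas phase, electronic energies, barriers from the reactant at its lowest located minimum; the geometries come from B3LYP-D3(BJ)/def2-SVP. The barrier of this step: 15.8 kcal/mol at M06-2X/def2-TZVP; 14.8 kcal/mol at ωB97M-V/def2-TZVP; the move, -1.0 kcal/mol. For that change the class's median is -1.0 kcal/mol over 63 steps computed alike; eight of ten lie between -1.2 kcal/mol and -0.7 kcal/mol; this step lies inside that span. What carries over to a next step computed alike is the barrier at M06-2X/def2-TZVP plus the class's median, with an allowance of 0.3 kcal/mol, as an estimate of the barrier at ωB97M-V/def2-TZVP: the sum lay that near in eight of ten or more of the steps counted. Taken as it is, this step's barrier at M06-2X/def2-TZVP misses the one at ωB97M-V/def2-TZVP by 1.0 kcal/mol; the sum with the median is 14.8 kcal/mol, 0.0 kcal/mol the distance left: within the allowance. This step is itself among the 63 steps counted.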